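A: Look at the drawn reactants, `C[c:9]1[cH:8][nH][c:6](=O)[nH:1]1` and `C[c:9]1[nH:1][c:6](=O)[nH][c:8]1C`. Both are five-membered rings with a carbonyl carbon, C6, between two ring nitrogens, and both carry a methyl group on C9. The one change sits on C8, which bears a hydrogen in one member and a methyl group in the other.

B: And C8 is a reacting atom?

A: Yes. The labelled step is `C[c:9]1[cH:8][nH][c:6](=O)[nH:1]1>>[H]/[N:1]=[C:9](\C)[CH:8]1N[C:6]1=O`. C6-C8 forms and N1-C6 breaks, which leaves a three-membered ring with an imine outside it. The reacting atoms make a ring of four at the transition state. In the methyl member the carbon that closes the small ring ends up with four non-hydrogen neighbours.

B: What would one expect from the structures alone?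

A: The forecaster pictured C8 passing electron density to C6 while it turns pyramidal. It reasoned that a methyl group on C8 should feed that developing centre. It thought the extra substituent should also compress the angle needed for closure. Against this the forecaster judged that the neighbouring methyl on C9 would cost something, and that the extra alkyl group would stabilize the reactant ring. The forecaster concluded that the benefits would outweigh the penalties.

B: Then the energies. What is the convention?

A: For everything said below, unless something else is named, an energy here is an electronic energy at ωB97M-V/def2-TZVP on geometries from B3LYP-D3(BJ)/def2-SVP in the gas phase, and a barrier is counted from the minimum at the reactant end of the path. The calculation gives the difference plainly: the barrier in electronic energy above the minimum at the reactant end of the path at ωB97M-V/def2-TZVP//B3LYP-D3(BJ)/def2-SVP in the gas phase of the methyl member lies 3.0 kcal/mol above that of the hydrogen member.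

B: On the ordering of the two?

A: On the ordering, the blind forecast that the methyl member would have the lower barrier does not hold: the barrier in electronic energy above the minimum at the reactant end of the path at ωB97M-V/def2-TZVP//B3LYP-D3(BJ)/def2-SVP in the gas phase for the hydrogen member, 81.7 kcal/mol, is lower than that for the methyl member, 84.7 kcal/mol. On the size of the gap, the blind forecast of 2.5 kcal/mol for the gap by which the methyl member would lie below the other, both barriers taken in electronic energy above the minimum at the reactant end of the path at ωB97M-V/def2-TZVP//B3LYP-D3(BJ)/def2-SVP in the gas phase, came out 5.5 kcal/mol too large.

B: Where does the step end in each case?

A: By the calculation, the reaction energy in electronic energy between the minima at the two ends of the path at ωB97M-V/def2-TZVP//B3LYP-D3(BJ)/def2-SVP in the gas phase for the hydrogen member, 52.2 kcal/mol, and that for the methyl member, 52.4 kcal/mol, are about the same.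

B: Now the transition states. The methyl group stands on C8. How long is C6-C8 there?

A: The calculation finds that C6-C8 at the transition state of the hydrogen member, 2.06 Å, is longer than that bond at the transition state of the methyl member, 1.99 Å. For the other bond, N1-C6 at the transition state of the methyl member, 2.19 Å, is shorter than that bond at the transition state of the hydrogen member, 2.29 Å.

B: How far has each bond come?

A: A word on terms: bond orders are Wiberg bond orders in the IAO basis, at B3LYP-D3(BJ)/def2-SVP. Within each member, at the transition state of the hydrogen member, C6-C8 is less advanced than N1-C6, and at the transition state of the methyl member, N1-C6 is further along than C6-C8. Side by side, the two members are about the same in the share of its change in bond order that C6-C8 has made and the share of its change in bond order that N1-C6 has made, all at the transition state, and the transition state is central in both members.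

B: Which N1-C6 distance goes with the lower barrier here?

A: In this pair the lower barrier in electronic energy above the minimum at the reactant end of the path at ωB97M-V/def2-TZVP//B3LYP-D3(BJ)/def2-SVP in the gas phase goes with the longer N1-C6 distance at the transition state.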